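Groups first, straight off the drawing: `COC[C:2]1=[CH:5][C:8](=O)[C@H:1]1F>>COC/[C:2]([CH:5]=[C:8]=O)=[CH:1]\F`. On C1 sit a fluorine and a hydrogen, and C1 is drawn as a stereocentre. On C2 sits a methoxymethyl group: its methylene carbon is bonded to C2, and that carbon carries the ether oxygen, which in turn carries a methyl group. C5 carries one hydrogen. C8 carries the carbonyl oxygen and has no other group outside the ring. The reactant is a four-membered ring of carbon atoms, with one carbon-carbon double bond and one ketone carbonyl in it. Going round, C1 is bonded to C2 and to C8, C2 is double-bonded to C5, and C5 is bonded to C8. The fluorine-bearing carbon therefore stands directly beside the carbonyl carbon on one side and directly beside the carbon with the methoxymethyl group on the other.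

The step drawn here, read from left to right, is an electrocyclic ring opening of a cyclobutenone to a vinylketene.

Now the bonds, one at a time. C8-C1 breaks: this is the link between the carbonyl carbon and the fluorine-bearing carbon, and it is the one bond in the step that is lost outright. C8-C5 rises to a double bond, and C8 ends up with double bonds to C5 and to its oxygen. C2-C1 rises to a double bond. C5-C2 drops to a single bond. The atoms that were joined stay joined apart from C8 and C1, and the drawn product is an open chain running C1, C2, C5, C8, then the oxygen.

Each group stays where it was. The fluorine and the hydrogen remain on C1, which is now an alkene carbon at the end of the chain, and the stereocentre of the reactant is gone. The product is drawn with a defined alkene geometry at C2-C1. The methoxymethyl group remains on C2, which now also carries the ketene unit through C5. C5 keeps its hydrogen, and the ether oxygen and the methyl group stay as drawn, with their bonds outside the change.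

How far a bond has come means the share that it has made of its change in Wiberg bond order between the path's two ends; energies are electronic, at B3LYP-D3(BJ)/def2-SVP, in the gas phase, counted from the minimum at the reactant end of the path. 21.7 kcal/mol is the barrier, -4.4 kcal/mol the reaction energy. At the saddle point C8-C1 measures 2.09 Å (bond order 0.42). 56%: so far the breaking bond has come at the saddle point; over 632 steps of the class, computed alike, the median is 59%, and the middle eight tenths run from 56% to 63%: this step lies at the lower edge of that span, within a point of its end. These steps split at their median reaction energy, -1.5 kcal/mol: the half with the lower reaction energies has its saddle points at a median of 58%, the other half at 60%: in this class the bonds have come less far at the saddle points of the steps with the lower reaction energies; this step is of the half with the lower reaction energies. Three classes computed alike, in the order of their median reaction energies, each with that median and with the median of how far the bonds have come at its saddle points: 46 steps of the kind a 1,3-dipolar cycloaddition of a nitrile ylide to an alkyne: -91.5 kcal/mol, 16%; 120 steps of the kind a propargyl Claisen-type [3,3]-sigmatropic rearrangement to an allene: -24.9 kcal/mol, 38%; this step's own class, 632 steps: -1.5 kcal/mol, 59%. Eight of ten or more of the steps of this step's class keep within 4 points of its median; allow for as much on a next step of the class; less far the lower that next step's reaction energy.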